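Exam question: trace the reaction `CC/[CH:3]=[N+:7](/C)[O-:4].CC/[CH:9]=[CH:5]/C>>CC[C@@H:3]1[N:7](C)[O:4][C@@H:9](CC)[C@@H:5]1C` along its path and state how high its barrier is.

Answer: Two bonds have to be made, C3-C5 and O4-C9, and none is broken outright as drawn. Two drawn double bonds give way instead: C3-N7 drops to a single bond, and C5-C9 drops to a single bond.

As drawn, from left to right, this step is a 1,3-dipolar cycloaddition of a nitrone to an alkene.

In the nitrone, C3 carries an ethyl group and one hydrogen, N7 carries a methyl group and the formal positive charge, and O4 carries the formal negative charge. In the alkene, C9 carries an ethyl group and C5 a methyl group, and each of the two carbons keeps one hydrogen. C3 is joined to C5 and O4 is joined to C9, so a ring of five atoms closes, running C3, N7, O4, C9, C5. The drawn ring holds one nitrogen and one oxygen side by side, and both formal charges are gone from it. As drawn, C3, C5 and C9 are stereocentres of the ring. The reference group for the shape of the transition state is the methyl group on C5, and that shape is exo.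

Unless something else is named, an energy here is an electronic energy at B3LYP-D3(BJ)/def2-SVP in the gas phase and a barrier is counted from the complex of the two partners. Bond orders are Wiberg bond orders in the IAO basis.

The atom pairs to watch along the path are C3 with C5 and O4 with C9. 1% of the way along the stretch of the path in which the bonds change, the electronic energy at B3LYP-D3(BJ)/def2-SVP in the gas phase lies 9.0 kcal/mol above the complex of the two partners; C3-C5 measures 2.79 Å (bond order 0.05), O4-C9 measures 2.59 Å (0.06).

Where does the transition state lie? The transition state lies at 49% of the stretch of the path in which the bonds change.

What do C3-C5 and O4-C9 look like at that point? 49% of the way along the stretch of the path in which the bonds change, the electronic energy at B3LYP-D3(BJ)/def2-SVP in the gas phase lies 20.4 kcal/mol above the complex of the two partners; C3-C5 measures 2.21 Å (bond order 0.38), O4-C9 measures 2.14 Å (0.34).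

How far have the two new bonds come at the transition state? The two forming bonds have made 38% of their change in bond order at the transition state, on average: by that measure (under 40% early, over 60% late) it is early; where it lies on the way, in per cent of the stretch, is another measure.

How high is the barrier? The calculation gives a barrier of 20.4 kcal/mol in electronic energy above the complex of the two partners at B3LYP-D3(BJ)/def2-SVP in the gas phase. Beside it stands a barrier of 24.3 kcal/mol in electronic energy above the complex of the two partners at ωB97M-V/def2-TZVP//B3LYP-D3(BJ)/def2-SVP in the gas phase.

Along the path the bonds change in one stage.

Beyond the transition state, C3-C5 and O4-C9 are the pairs to read once more. 97% of the way along the stretch of the path in which the bonds change, the electronic energy at B3LYP-D3(BJ)/def2-SVP in the gas phase lies 9.9 kcal/mol below the complex of the two partners; C3-C5 measures 1.64 Å (bond order 0.92), O4-C9 measures 1.61 Å (0.84).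

The path goes on beyond the point at 97% of that stretch: the energy there is still 11.0 kcal/mol above the minimum at the product end of the path. The step has a -20.9 kcal/mol reaction energy in electronic energy between the minima at the two ends of the path at B3LYP-D3(BJ)/def2-SVP in the gas phase.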